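`C1CC12C[N:1]1[C@@H]2[CH2:3]1`

As drawn, N1 is a ring nitrogen that carries no hydrogen, and C3, a methylene carbon bonded directly to N1, carries H3 and a second hydrogen: `C1CC12C[N:1]1[C@@H]2[CH2:3]1>>C1CC12C[NH+:1]1[C@@H]2[CH-:3]1`. The class of this step gathers steps that start from one molecule, drawn from two public data sets and recomputed alike, in each of which, as here, a hydrogen-nitrogen bond forms and a carbon-hydrogen bond breaks. The class takes in which changing bonds share an atom and leaves out all else in a structure; in size the members go up to 9 non-hydrogen atoms. N1 has three bonds to carbon: one to C3, one to a methine carbon and one to a further methylene carbon. The reactant is a fused bicycle in which a three-membered ring and a four-membered ring share the bond between the nitrogen and the methine carbon. The four-membered ring is completed by the further methylene carbon and a quaternary carbon bonded to the methine carbon, and this quaternary carbon is also the spiro centre of a cyclopropane ring. H3 passes between two atoms that are already bonded to each other: the N1-H3 bond forms and the C3-H3 bond breaks. In the product N1 bears the former H3 and a formal positive charge, while C3 bears one hydrogen and a formal negative charge, which makes the product an ammonium ylide with its opposite charges on adjacent atoms. Geometries from B3LYP-D3(BJ)/def2-SVP; on them electronic energies in the gas phase, barriers from the minimum at the reactant end of the path. This step's barrier reads 65.6 kcal/mol at B3LYP-D3(BJ)/def2-SVP and 65.3 kcal/mol at ωB97M-V/def2-TZVP, a move by -0.3 kcal/mol. The 223 steps of its class computed alike show -0.8 kcal/mol in the median for that change, eight of ten between -2.2 kcal/mol and +1.9 kcal/mol: this step lies inside that span. A median move of -0.8 kcal/mol is less than the scatter around it: the allowance counts for more than the median; take the barrier at B3LYP-D3(BJ)/def2-SVP of a next step computed alike and add the median of its class; the barrier at ωB97M-V/def2-TZVP should lie within 2.7 kcal/mol of that: of the steps counted, eight of ten or more bear that out. This step's own barriers, 65.6 kcal/mol at B3LYP-D3(BJ)/def2-SVP and 65.3 kcal/mol at ωB97M-V/def2-TZVP, differ by 0.3 kcal/mol; the class's median added gives a sum of 64.8 kcal/mol, 0.5 kcal/mol away: within the allowance; here the barrier at B3LYP-D3(BJ)/def2-SVP taken as it is lies nearer than the sum. This step is itself among the 223 steps counted.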